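Exam question: for the step `C[B:5](C)[CH2:3][C:4](C(F)F)=[O:2]>>C[B:5](C)[O:2][C:4](C(F)F)=[CH2:3]`, trace the path from the reactant end to the product end and give the place and the height of the transition state.

Answer. At the reactant end of the path, B5 is bonded to three carbons: two methyl carbons and the methylene carbon C3. C3 is bonded in turn to the carbonyl carbon C4, C4 is double-bonded to O2, and C4 also bears the difluoromethyl group. O2 has C4 as its one neighbour, and B5 and O2 stand at the two ends of the chain B5, C3, C4, O2. In the structure on the right of the arrow, B5 keeps both methyl groups and has O2 as its third neighbour; C3 is a methylene end double-bonded to C4, and C4 still bears the difluoromethyl group. Neither drawn structure holds a ring.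

The step drawn here, read from left to right, is a 1,3-shift of boron from carbon to oxygen in an alpha-boryl ketone.

Reading the two drawings side by side, one bond forms, B5-O2, and one breaks, B5-C3. C4-O2 drops to a single bond and C3-C4 rises to a double bond. The two methyl groups on B5 and the difluoromethyl group on C4 stand on both sides of the arrow.

The path itself comes from the calculation. What follows is electronic energy at B3LYP-D3(BJ)/def2-SVP in the gas phase wherever nothing else is named, with each barrier counted from the minimum at the reactant end of the path. Bond orders are Wiberg bond orders in the IAO basis.

Along this path, the atoms to look at are B5, O2 and C3. 25% into the stretch of the path in which the bonds change, the electronic energy at B3LYP-D3(BJ)/def2-SVP in the gas phase stands at 14.3 kcal/mol above the minimum at the reactant end of the path; B5-O2 is 1.78 Å long (bond order 0.48), B5-C3 is 1.71 Å long (0.78).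

Where does the transition state lie? The transition state comes at 35% of the stretch of the path in which the bonds change.

How high does it stand? The climb comes out as a 16.0 kcal/mol barrier in electronic energy above the minimum at the reactant end of the path at B3LYP-D3(BJ)/def2-SVP in the gas phase. Beside it stands a 14.4 kcal/mol barrier in electronic energy above the minimum at the reactant end of the path at ωB97M-V/def2-TZVP//B3LYP-D3(BJ)/def2-SVP in the gas phase.

How far have the forming and breaking bonds changed in bond order at the transition state, taken as a pair? The two forming and breaking bonds have made 46% of their change in bond order at the transition state, on average: by that measure (under 40% early, over 60% late) it is central; where it lies on the way, in per cent of the stretch, is another measure. The path runs in one stage.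

Look again at B5-C3 and B5-O2. 74% into the stretch of the path in which the bonds change, the electronic energy at B3LYP-D3(BJ)/def2-SVP in the gas phase stands at 5.6 kcal/mol below the minimum at the reactant end of the path; B5-O2 is 1.42 Å long (bond order 0.98), B5-C3 is 2.66 Å long (0.03). At 74% of that stretch the path is not yet at its end: the energy there lies 13.2 kcal/mol above the minimum at the product end of the path. The step as drawn has a reaction energy in electronic energy between the minima at the two ends of the path at B3LYP-D3(BJ)/def2-SVP in the gas phase that comes to -18.8 kcal/mol.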